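A: Here is the step as drawn: `O(c1ccc(cc1)OCC(=O)N(C[C:7]#[CH:9])c1ccc(-c2oc3c(n2)cc(Cl)cc3)cc1)C.O(c1ccc([N:2]=[N+:5]=[N-:3])cc1)C>>c1cc(ccc1-c1oc2c(cc(Cl)cc2)n1)N(C[c:7]1[n:3][n:5][n:2](-c2ccc(cc2)OC)[cH:9]1)C(=O)COc1ccc(cc1)OC`. The substrate carries the alkyne, with C9 as the terminal carbon bearing hydrogen and C7 joined to the methylene group on the amide nitrogen.

B: And the anisyl azide?

A: N2 bears the anisyl ring, N5 is the central azide nitrogen and N3 is the terminal one. In the product, C9-N2 and C7-N3 are new bonds and a triazole ring has closed.

B: What kind of step is it?

A: The reaction is a cycloaddition of an azide to a terminal alkyne that gives the 1,4-triazole.

B: What would somebody reason from the structures?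

A: The forecaster was given the structures, the bonds that change, the method and the questions, but no number. The forecaster reasoned that the amide nitrogen would withdraw only weakly through the methylene group, so the alkyne should not be strongly activated. It expected azide and alkyne both to bend before ring closure could pay off, so the barrier should resemble that of simple azide and alkyne pairs. It also reasoned that dispersion contact between the anisyl ring and the substrate's large surfaces in the gas phase should offset some of that cost.

B: And the two new bonds?

A: The forecaster reasoned that N3 would carry substantial frontier orbital density, so C7-N3 should be the shorter bond. It expected N2 to have its conjugation with the aryl ring partly disturbed and its lone pair to be less available, so C9-N2 should be the longer bond.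

B: Now the calculation. What stands behind its numbers?

A: The neural network potential OrbMol v2 produced both energies and geometries. The potential approximates ωB97M-V/def2-TZVPD. A small network trained on like steps at the potential's target DFT level corrected both geometries and energies. The measure is gas-phase electronic energy, from the separate molecules.

B: What is the barrier?

A: The calculation shows an activation barrier of 14.5 kcal/mol. The blind guess of 18.0 kcal/mol for the barrier lies 3.5 kcal/mol over the calculated value. The barrier is that of a single starting conformer.

B: And the step as a whole?

A: It comes with a reaction energy of -76.3 kcal/mol, between the separated, relaxed molecules of the two sides.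

B: Which measures describe the saddle point?

A: Wiberg bond orders and charges are those of GFN2-xTB. The two new bonds show C9-N2 with a bond order of 0.26 in the transition state and C7-N3 with a bond order of 0.27.

B: What of the bonds in the reactants?

A: The alkyne has C9-C7 with a bond order of 2.58 at the saddle point. The azide has N2-N5 with a bond order of 1.44 and N5-N3 with a bond order of 2.08.

B: Does charge pass between the two molecules?

A: The substrate has given up electron density at the transition state, and the anisyl azide has taken up electron density at the transition state.

B: What are the distances in the closed ring?

A: The ring has a C9-N2 distance of 1.35 Å at the end of the path and C7-N3 measuring 1.36 Å at the path's end.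

B: And at the saddle point?

A: The optimised structure has C9-N2 of length 2.12 Å at the transition state. The guess of 2.22 Å for C9-N2 is 0.10 Å longer than the calculated value.

B: The other new bond?

A: Here the structure has C7-N3 measuring 2.15 Å at the saddle point. The forecast of 2.10 Å for C7-N3 is 0.05 Å shorter than the calculated value.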